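`COC[C:5](=[C:6]=[O:2])[C:1](C)=[O:4].FC(F)(F)[CH:10]=[O:8]`

What does replacing the methoxymethyl group on C5 with a cyanomethyl group do to the barrier of this ring closure with trifluoroacetaldehyde, and what does it do to the transition state?

As drawn, the methoxymethyl member runs `COC[C:5](=[C:6]=[O:2])[C:1](C)=[O:4].FC(F)(F)[CH:10]=[O:8]>>COC[C:5]1=[C:1](C)[O:4][C@H:10](C(F)(F)F)[O:8][C:6]1=[O:2]` and the cyanomethyl member runs `C[C:1](=[O:4])[C:5](CC#N)=[C:6]=[O:2].FC(F)(F)[CH:10]=[O:8]>>C[C:1]1=[C:5](CC#N)[C:6](=[O:2])[O:8][C@@H:10](C(F)(F)F)[O:4]1`. In both, C1 carries a methyl group and the ketone oxygen O4. C6 is the ketene carbon bearing O2, and C10 is the aldehyde carbon bearing O8 and the trifluoromethyl group. The two reactions differ only in the group on C5. O4-C10 forms and C6-O8 forms. C1-C5 rises to a double bond. O4-C1 drops to a single bond, C5-C6 drops to a single bond, and C10-O8 drops to a single bond. The product of each reaction is a six-membered ring with two ring oxygens. C5 takes on no new neighbour, and the varied group itself never bonds. C5 stands next to C6, the atom that takes up O8.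

The forecaster reasoned that such a group would act through its inductive pull and the space it fills. The forecaster assumed that the space filled would nearly cancel between the two groups. The forecaster reasoned that the cyano group would drain electron density from the conjugated atoms and make C6 more electrophilic toward O8. The forecaster thought that the methoxymethyl group would leave C6 less activated. The forecaster expected the methylene between the cyano group and C5 to attenuate that pull. It expected the cyanomethyl member to have the lower barrier by a limited gap.

Energies are given in electronic energy at ωB97M-V/def2-TZVP//B3LYP-D3(BJ)/def2-SVP in the gas phase, unless something else is named, and a barrier is counted from the separated molecules. Now the direction of the effect. The blind forecast that the cyanomethyl member would have the lower barrier does not hold: the barrier in electronic energy above the separated molecules at ωB97M-V/def2-TZVP//B3LYP-D3(BJ)/def2-SVP in the gas phase for the cyanomethyl member, 3.5 kcal/mol, is higher than that for the methoxymethyl member, 1.6 kcal/mol. On the size of the gap, the blind forecast of 1.5 kcal/mol for the gap by which the cyanomethyl member would lie below the other, both barriers taken in electronic energy above the separated molecules at ωB97M-V/def2-TZVP//B3LYP-D3(BJ)/def2-SVP in the gas phase, came out 3.4 kcal/mol too large. The barrier in electronic energy above the separated molecules at ωB97M-V/def2-TZVP//B3LYP-D3(BJ)/def2-SVP in the gas phase of the methoxymethyl member lies 1.9 kcal/mol below that of the cyanomethyl member.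

Now to the transition states. The bonds to ask about are C6-O8, at the neighbour of C5, and O4-C10, at the ketone oxygen. Bond orders are Wiberg bond orders in the IAO basis, at B3LYP-D3(BJ)/def2-SVP. Across the pair, the transition state is early in both members. Bond by bond, the two members are about the same in the mean share of their change in bond order that the two forming bonds have made, the share of its change in bond order that O4-C10 has made, the share of its change in bond order that C6-O8 has made and the synchronicity, all at the transition state.

What remains is the product end of the step. There, the reaction energy in electronic energy between the separate, relaxed molecules of the two sides at ωB97M-V/def2-TZVP//B3LYP-D3(BJ)/def2-SVP in the gas phase for the cyanomethyl member, -35.6 kcal/mol, is lower than that for the methoxymethyl member, -33.8 kcal/mol. One further pair of barriers comes from the method that produced the geometries: the barrier in electronic energy above the separated molecules at B3LYP-D3(BJ)/def2-SVP in the gas phase for the cyanomethyl member, -1.6 kcal/mol, is higher than that for the methoxymethyl member, -4.2 kcal/mol.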